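A: Start with the drawing, `N#CC[C:7]([S:8][CH2:5][CH:2]=[CH2:9])=[CH2:1]`. S8 links the allyl methylene C5 to the vinyl carbon C7. C7 also bears the cyanomethyl group, and both C1 and C9 are unsubstituted methylene ends.

B: Which bonds have to change to reach `N#CC[C:7](=[S:8])[CH2:1][CH2:9][CH:2]=[CH2:5]`?

A: C1-C9 forms and S8-C5 breaks. C7-S8 rises to a double bond, and C1-C7 drops to a single bond. In the allyl part C5-C2 rises to a double bond, and C2-C9 drops to a single bond. At the transition state the reacting atoms form a ring of six atoms, in the boat shape.

B: What would one say about the height from the structures alone?

A: The forecaster reasoned that the carbon-sulfur bond is weak and polarizable and that this should ease the shift compared with the oxygen analogue. It expected the boat to lie above a chair arrangement. The cyanomethyl group on C7 was expected to matter little. For the reaction energy, the forecaster argued that a carbon-sulfur pi bond is weak, so it expected only a small release of energy.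

B: Then fix the convention.

A: Throughout, barriers are counted from the reactant at its lowest located minimum; unless something else is named they are given in electronic energy, in the gas phase, at ωB97M-V/def2-TZVP//B3LYP-D3(BJ)/def2-SVP. For this saddle point the calculation finds a barrier in electronic energy above the reactant at its lowest located minimum at ωB97M-V/def2-TZVP//B3LYP-D3(BJ)/def2-SVP in the gas phase that comes to 29.6 kcal/mol.

B: And the forecast?

A: The blind forecast of 31.0 kcal/mol for the barrier in electronic energy above the reactant at its lowest located minimum at ωB97M-V/def2-TZVP//B3LYP-D3(BJ)/def2-SVP in the gas phase lies 1.4 kcal/mol over the calculated value and counts as a hit. On the balance between the two sides, the blind forecast of -4.0 kcal/mol for the reaction energy in electronic energy between the separate, relaxed molecules of the two sides at ωB97M-V/def2-TZVP//B3LYP-D3(BJ)/def2-SVP in the gas phase lies 0.3 kcal/mol under the calculated value and counts as a hit.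

B: Now the other kinds of energy. What is the first correction?

A: Zero-point energy is the vibrational energy that a molecule keeps even in its lowest vibrational state. With it included we have a barrier in electronic energy with zero-point energy above the reactant at its lowest located minimum at ωB97M-V/def2-TZVP//B3LYP-D3(BJ)/def2-SVP in the gas phase that comes to 29.3 kcal/mol. Next comes a barrier in enthalpy above the reactant at its lowest located minimum at ωB97M-V/def2-TZVP//B3LYP-D3(BJ)/def2-SVP in the gas phase that comes to 28.7 kcal/mol.

B: And free energy?

A: The harmonic treatment yields a barrier in free energy (harmonic, 1 atm) above the reactant at its lowest located minimum at ωB97M-V/def2-TZVP//B3LYP-D3(BJ)/def2-SVP in the gas phase that comes to 30.4 kcal/mol. The other treatment of the low modes leaves a barrier in free energy (low modes after Grimme, 1 atm) above the reactant at its lowest located minimum at ωB97M-V/def2-TZVP//B3LYP-D3(BJ)/def2-SVP in the gas phase that comes to 30.1 kcal/mol.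

B: What does the standard state do?

A: There is a barrier in free energy (low modes after Grimme, 1 M) above the reactant at its lowest located minimum at ωB97M-V/def2-TZVP//B3LYP-D3(BJ)/def2-SVP in the gas phase that comes to 30.1 kcal/mol.

B: Same geometries, other levels?

A: Side by side, the barrier in electronic energy above the reactant at its lowest located minimum in the gas phase, always with the saddle point and the minima on both sides as optimised at B3LYP-D3(BJ)/def2-SVP, comes to 21.1 kcal/mol at B3LYP-D3(BJ)/def2-SVP, 19.4 kcal/mol at B3LYP-D3(BJ)/6-31G(d), 25.1 kcal/mol at M06-2X/6-31G(d), 29.6 kcal/mol at ωB97X-D/def2-TZVP and 29.6 kcal/mol at ωB97M-V/def2-TZVP.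

B: And against the geometry's own level?

A: Going from B3LYP-D3(BJ)/def2-SVP to B3LYP-D3(BJ)/6-31G(d)//B3LYP-D3(BJ)/def2-SVP, in electronic energy in the gas phase, lowers the barrier, counted from the reactant at its lowest located minimum, by 1.7 kcal/mol. Going from B3LYP-D3(BJ)/def2-SVP to M06-2X/6-31G(d)//B3LYP-D3(BJ)/def2-SVP, in electronic energy in the gas phase, raises the barrier, counted from the reactant at its lowest located minimum, by 4.0 kcal/mol. Going from B3LYP-D3(BJ)/def2-SVP to ωB97X-D/def2-TZVP//B3LYP-D3(BJ)/def2-SVP, in electronic energy in the gas phase, raises the barrier, counted from the reactant at its lowest located minimum, by 8.5 kcal/mol.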